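I start with what is drawn. The reactant is `C=C/C=C\[C@H](C)c1ncco1`, and with labels it reads `C[C@H:7](c1ncco1)/[CH:2]=[CH:5]\[CH:9]=[CH2:6]`. C7 is a saturated carbon. It carries a methyl group, an oxazolyl ring, the hydrogen H7 and the chain carbon C2. From C2 the chain runs on through C5 and C9 to the terminal methylene C6. The double bond between C2 and C5 is drawn cis.

Now the product, `C/[C:7](c1ncco1)=[CH:2]/[CH:5]=[CH:9]\[CH3:6]`. The former H7 sits on C6, which has become a methyl carbon. The list of changes is short. H7-C7 breaks. H7-C6 forms. C7-C2 rises to a double bond, and C5-C9 rises to a double bond. C2-C5 drops to a single bond, and C9-C6 drops to a single bond. One hydrogen moves from one end of the five-carbon chain to the other, and the double bonds shift by one position.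

What would one expect from the structures alone? The forecaster pictured a single cyclic arrangement in which H7 would be shared between C7 and C6 while the double bonds reorganise. The forecaster reasoned that bond breaking at C7 and bond making at C6 are one event, so it expected no intermediate and a path in one stage. It thought that neither bond would have grounds to run ahead of the other. The hydrogen should then lie about midway between its two carbons at the top, and the forecaster judged the transition state to be central. For the barrier, the forecaster argued that the hydrogen would have to bridge two carbons that are not bonded to each other, which should be costly. It reasoned that the tertiary carbon and the ring on it would take something off that cost.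

Now I walk the path. I fix my conventions before any number: barriers are counted from the minimum at the reactant end of the path; unless something else is named they are given in electronic energy, in the gas phase, at B3LYP-D3(BJ)/def2-SVP. Also, bond orders are Wiberg bond orders in the IAO basis and charges are IAO charges.

I go straight to the top and look at where H7 stands between its two carbons. 52% into the stretch of the path in which the bonds change, the electronic energy at B3LYP-D3(BJ)/def2-SVP in the gas phase stands at 31.7 kcal/mol above the minimum at the reactant end of the path; H7-C6 is 1.43 Å long (bond order 0.46), H7-C7 is 1.47 Å long (0.43). As for the location of the saddle point, the blind forecast that the transition state would be central holds: judged by how far the bond changes have come, the transition state is central.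

Next question: do the two bonds to H7 change as a pair or in turn? The forecast that the two bonds would change together along the path holds: along the path H7-C7 and H7-C6 change together. On the shape of the profile, the forecast that the path would run in one stage holds: the path has a single stage.

Then I move toward the product end and look again at both distances to H7. 97% into the stretch of the path in which the bonds change, the electronic energy at B3LYP-D3(BJ)/def2-SVP in the gas phase stands at 13.7 kcal/mol above the minimum at the reactant end of the path; H7-C6 is 1.11 Å long (bond order 0.90), H7-C7 is 2.08 Å long (0.04).

What remains is the height of the climb. The path's own top corresponds to a 31.7 kcal/mol barrier in electronic energy above the minimum at the reactant end of the path at B3LYP-D3(BJ)/def2-SVP in the gas phase. A second level on the same geometry yields a 37.2 kcal/mol barrier in electronic energy above the minimum at the reactant end of the path at ωB97M-V/def2-TZVP//B3LYP-D3(BJ)/def2-SVP in the gas phase. Concerning the height, the blind forecast of 32.0 kcal/mol for the barrier in electronic energy above the minimum at the reactant end of the path at B3LYP-D3(BJ)/def2-SVP in the gas phase came out 0.3 kcal/mol too high, which counts as a hit.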